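`C1CC1[N+:8](=[CH2:7])[O-:2].C[C:6](C)=[CH:1]C(F)F`

The ring we draw on the board holds the five reacting atoms at the saddle point, C7, N8, O2, C6 and C1, and they come from this step: `C1CC1[N+:8](=[CH2:7])[O-:2].C[C:6](C)=[CH:1]C(F)F>>C[C:6]1(C)[O:2][N:8](C2CC2)[CH2:7][C@@H:1]1C(F)F`. The step drawn here, read from left to right, is a 1,3-dipolar cycloaddition of a nitrone to an alkene.

Let us read the left side slowly. In `[CH2:7]=[N+:8]([O-:2])C1CC1`, N8 carries the formal positive charge and the cyclopropyl ring, C7 is a methylene end double-bonded to N8, and O2 carries the formal negative charge. In `C[C:6](C)=[CH:1]C(F)F`, the double bond joins C6, which bears two methyl groups, to C1, which bears a hydrogen and the difluoromethyl group. Now the right side. C7-C1 is a new bond and O2-C6 is a new bond, so a ring closes. C7-N8 drops to a single bond, and C1-C6 drops to a single bond. The saddle point we are discussing is the exo one, with difluoromethyl as the reference group.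

We locate that saddle point and the minima on both sides at B3LYP-D3(BJ)/def2-SVP, and every other level here is a single point on those geometries. Two questions now stand on the board. How high is the barrier at the geometry's own level? And how far does that number differ at each of the other levels?

For what comes next, energies are given in electronic energy at B3LYP-D3(BJ)/def2-SVP in the gas phase and a barrier is counted from the separated molecules, unless something else is named. At the geometry's own level, the calculation gives an 8.0 kcal/mol barrier at B3LYP-D3(BJ)/def2-SVP in the gas phase, in electronic energy, above the separated molecules. For the step as a whole we have a reaction energy of -34.7 kcal/mol at B3LYP-D3(BJ)/def2-SVP in the gas phase, in electronic energy, between the separate, relaxed molecules of the two sides.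

Now the other levels, one at a time. We begin with the one that keeps the basis set of the geometry's own level. What barrier does it give? On the same geometries it comes to a 17.8 kcal/mol barrier at B3LYP/def2-SVP//B3LYP-D3(BJ)/def2-SVP in the gas phase, in electronic energy, above the separated molecules. Across the whole step it returns a reaction energy of -27.4 kcal/mol at B3LYP/def2-SVP//B3LYP-D3(BJ)/def2-SVP in the gas phase, in electronic energy, between the separate, relaxed molecules of the two sides. From B3LYP-D3(BJ)/def2-SVP to B3LYP/def2-SVP//B3LYP-D3(BJ)/def2-SVP the barrier, counted from the separated molecules, rises by 9.8 kcal/mol; both barriers are in electronic energy in the gas phase.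

Then we turn to an entry with another functional and another basis set. What do we write beside the earlier entries? We write down a 12.2 kcal/mol barrier at PBE0-D3(BJ)/def2-TZVP//B3LYP-D3(BJ)/def2-SVP in the gas phase, in electronic energy, above the separated molecules. Next to it goes a reaction energy of -35.2 kcal/mol at PBE0-D3(BJ)/def2-TZVP//B3LYP-D3(BJ)/def2-SVP in the gas phase, in electronic energy, between the separate, relaxed molecules of the two sides. From B3LYP-D3(BJ)/def2-SVP to PBE0-D3(BJ)/def2-TZVP//B3LYP-D3(BJ)/def2-SVP the barrier, counted from the separated molecules, rises by 4.2 kcal/mol; both barriers are in electronic energy in the gas phase.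

The final entry shares its basis set with the previous one and brings a further functional. How high is the barrier here? On those geometries we arrive at a 13.1 kcal/mol barrier at ωB97M-V/def2-TZVP//B3LYP-D3(BJ)/def2-SVP in the gas phase, in electronic energy, above the separated molecules. The step as a whole carries a reaction energy of -38.8 kcal/mol at ωB97M-V/def2-TZVP//B3LYP-D3(BJ)/def2-SVP in the gas phase, in electronic energy, between the separate, relaxed molecules of the two sides. From B3LYP-D3(BJ)/def2-SVP to ωB97M-V/def2-TZVP//B3LYP-D3(BJ)/def2-SVP the barrier, counted from the separated molecules, rises by 5.1 kcal/mol; both barriers are in electronic energy in the gas phase.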